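Let us start with what stands on the board. One partner is `CO[c:7]1[cH:3][cH:5]o[cH:6]1`, a five-membered ring with one oxygen in it. Its reacting carbons are C6, C7, C3 and C5. C7 bears a methoxy group, C3 bears only hydrogen, and C6 and C5 each sit next to the ring oxygen. The other partner is `COC[CH:1]=[O:9]`, an aldehyde. Its carbonyl carbon C1 carries a methoxymethyl group, and O9 is the carbonyl oxygen.

The product is `COC[C@@H:1]1[C@H:6]2O[C@H:5]([CH:3]=[C:7]2OC)[O:9]1`. Reading one drawing against the other, we see two new bonds. C6-C1 forms between a ring carbon and the carbonyl carbon. C5-O9 forms between the other carbon beside the ring oxygen and the carbonyl oxygen. C1-O9 drops to a single bond. C7-C3 rises to a double bond, and the methoxy group stays on C7, now on an alkene carbon. At the saddle point the reacting atoms form a ring of six atoms, and the arrangement is endo.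

The saddle point and the minima on both sides are optimised at B3LYP-D3(BJ)/def2-SVP. Every other level we bring in is a single point on those geometries. What we want to know is this: how high is the barrier, and by how much does that number differ once we name another level? For the convention, what follows is electronic energy at B3LYP-D3(BJ)/def2-SVP in the gas phase wherever nothing else is named, with each barrier counted from the separated molecules.

We take the shifts in the order the names suggest, beginning with the same basis set. Here, in electronic energy in the gas phase, the change from B3LYP-D3(BJ)/def2-SVP to B3LYP/def2-SVP//B3LYP-D3(BJ)/def2-SVP raises the barrier, counted from the separated molecules, by 7.4 kcal/mol. Next we keep the geometry's own method and go to the other basis set: in electronic energy in the gas phase, the change from B3LYP-D3(BJ)/def2-SVP to B3LYP-D3(BJ)/def2-TZVP//B3LYP-D3(BJ)/def2-SVP raises the barrier, counted from the separated molecules, by 4.0 kcal/mol.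

Now the next family of levels, again one basis set and then the other. In electronic energy in the gas phase, the change from B3LYP-D3(BJ)/def2-SVP to M06-2X/6-31G(d)//B3LYP-D3(BJ)/def2-SVP moves the barrier, counted from the separated molecules, by 0.6 kcal/mol, which counts as about the same. With the second basis set, in electronic energy in the gas phase, the change from B3LYP-D3(BJ)/def2-SVP to M06-2X/def2-TZVP//B3LYP-D3(BJ)/def2-SVP raises the barrier, counted from the separated molecules, by 3.6 kcal/mol.

One level remains. In electronic energy in the gas phase, the change from B3LYP-D3(BJ)/def2-SVP to ωB97X-D/def2-TZVP//B3LYP-D3(BJ)/def2-SVP raises the barrier, counted from the separated molecules, by 4.6 kcal/mol.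

With the shifts on the board we write out the barriers themselves, in the same order of levels: on the geometries optimised at B3LYP-D3(BJ)/def2-SVP, the saddle point's and those of the minima on both sides, the barrier in electronic energy above the separated molecules in the gas phase comes to 14.2 kcal/mol at B3LYP-D3(BJ)/def2-SVP, 21.6 kcal/mol at B3LYP/def2-SVP, 18.2 kcal/mol at B3LYP-D3(BJ)/def2-TZVP, 13.6 kcal/mol at M06-2X/6-31G(d), 17.8 kcal/mol at M06-2X/def2-TZVP and 18.8 kcal/mol at ωB97X-D/def2-TZVP.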